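In `CC[C:1]1=[CH:8][CH2:4][N:7]=[N:3][CH2:6]1>>CC[C:1]([CH:8]=[CH2:4])=[CH2:6].[N:7]#[N:3]` the bonds to break are C4-N7 and C6-N3. As drawn, from left to right, this step is a retro-Diels-Alder loss of dinitrogen from a 3,6-dihydropyridazine to a diene. The reactant is a six-membered ring, running C1, C8, C4, N7, N3, C6 and back to C1, with a carbon-carbon double bond between C1 and C8 and a nitrogen-nitrogen double bond between N3 and N7. C4 and C6 are methylene carbons, one on each nitrogen. C8 carries one hydrogen, and C1 carries the ethyl group. Atoms that start apart form no new bond here; the other changes lie between neighbours already joined. C8-C1 drops to a single bond. C4-C8 rises to a double bond, and so does C1-C6. N3-N7 rises to a triple bond, and that pair of nitrogens leaves as dinitrogen. The other product is an open-chain diene with C4 and C6 as its methylene ends. Each barrier stands above the reactant at its lowest located minimum; the level is B3LYP-D3(BJ)/def2-SVP throughout, and the kind of energy is electronic; a solvent model enters by single points alone, on the geometries optimised in the gas phase. In the gas phase this step's barrier is 10.7 kcal/mol; in a conductor-like polarizable continuum model of toluene it is 11.9 kcal/mol: the change of medium shifts the barrier by +1.2 kcal/mol. With 345 steps of this class counted, a median shift of +1.0 kcal/mol is found, and a span of +0.5 kcal/mol to +1.2 kcal/mol for eight of ten; this step is one of the counted; it lies at the upper edge of that span. Where a further step of this class comes in, the class's rule gives that step's barrier in the conductor-like model of toluene as the one in the gas phase plus 1.0 kcal/mol, in most cases within 0.5 kcal/mol, the span's greatest distance from the median; the margin speaks of the shift alone and leaves open whether the continuum model is right. Worked through for this step, 10.7 kcal/mol plus 1.0 kcal/mol equals 11.7 kcal/mol, beside 11.9 kcal/mol computed in the conductor-like model of toluene, a distance of 0.2 kcal/mol, inside the margin; with nothing added the gap would be 1.2 kcal/mol.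

How often such an estimate holds was counted on some computed cases of the class; for further cases it may hold less often.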